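What changes between these two molecules, and what does this step tell me about a further one of its kind?

Let us begin with the groups on the reacting atoms, in the reaction as drawn: `CC(C)/[CH:8]=[S+:7]/[O-:5].C1CC1[CH:9]=[CH2:2]>>CC(C)[C@@H:8]1[S:7][O:5][CH2:2][C@@H:9]1C1CC1`. As drawn, from left to right, this step is a 1,3-dipolar cycloaddition of a sulfine (a thiocarbonyl oxide) to an alkene. This sulfine has two forms, and this step starts from the one with the larger group on carbon across from the oxygen; its barrier and reaction energy count from that form alone.

In the sulfine `CC(C)/[CH:8]=[S+:7]/[O-:5]`, C8 carries an isopropyl group and one hydrogen, and its double bond runs to S7. S7 bears the formal positive charge and is bonded to O5, which bears the formal negative charge. In the alkene `[CH2:2]=[CH:9]C1CC1`, C9 carries a cyclopropyl group and one hydrogen, while C2 is a methylene end. Two bonds form: C8-C9 joins the sulfine carbon to the alkene carbon with the cyclopropyl group, and O5-C2 joins the oxygen to the methylene end. C8-S7 drops to a single bond, and C9-C2 drops to a single bond. The product `CC(C)[C@@H:8]1[S:7][O:5][CH2:2][C@@H:9]1C1CC1` carries no formal charges, and its ring of five atoms holds S7, O5, C2, C9 and C8, with C8 and C9 as adjacent stereocentres.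

The barriers told here are electronic energies, all at B3LYP-D3(BJ)/def2-SVP; each barrier stands above the separated molecules; nothing was optimised in a solvent model: the gas-phase geometries are kept, and the energy in such a model is computed on them as they are. In the gas phase this step's barrier is 11.5 kcal/mol; in a conductor-like polarizable continuum model of acetonitrile it is 13.8 kcal/mol, and the shift is +2.3 kcal/mol. Looking at all 492 counted steps of this class, the barrier shifts by a median of +2.5 kcal/mol, in eight of ten steps by +1.2 kcal/mol to +3.6 kcal/mol; this step is one of the counted; it lies within that span. Should a further step of the class come up, to get the barrier in the conductor-like model of acetonitrile, add 2.5 kcal/mol to the one in the gas phase; the margin that goes with the estimate is 1.3 kcal/mol (so far does the span reach from its median); what the margin covers is the shift's spread among the counted steps, not a model's error; at 1.3 kcal/mol the margin is over half of the median's 2.5 kcal/mol: the rule says which way the barrier shifts rather than how far. With this step's own numbers the rule reads 11.5 kcal/mol plus 2.5 kcal/mol, or 14.0 kcal/mol; the calculation in the conductor-like model of acetonitrile gives 13.8 kcal/mol, and that leaves 0.2 kcal/mol, inside the margin; without the 2.5 kcal/mol of the rule the gap is 2.3 kcal/mol. The def2-SVP basis is too small for the bonds of oxidised sulfur. With the geometries unchanged, a better level, ωB97M-V/def2-TZVP, gives this step a gas-phase barrier of 22.6 kcal/mol.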